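The bonds that have to be made and broken can be read from the reaction as drawn, `O=[N+]([O-])c1ccc([N:6]=[N+:5]=[N-:1])cc1.NC(=O)[CH:7]=[CH2:8]>>NC(=O)[C@@H:7]1[N:1]=[N:5][N:6](c2ccc([N+](=O)[O-])cc2)[CH2:8]1`. As drawn, from left to right, this step is a 1,3-dipolar cycloaddition of an azide to an alkene. The azide is para-nitrophenyl azide, a benzene ring with a nitro group on one carbon and the chain N6, N5, N1 on the carbon opposite. N6 is the nitrogen attached to the ring, N5 the central nitrogen with a formal positive charge, and N1 the terminal nitrogen with a formal negative charge. The alkene is acrylamide, whose double bond C8-C7 joins a methylene end, C8, to C7, a carbon that bears one hydrogen and the amide group through its carbonyl carbon. Two bonds form: N6-C8 joins the aryl-bearing nitrogen to the methylene end, and N1-C7 joins the terminal nitrogen to the carbon that carries the amide. No bond breaks outright in the drawing. N6-N5 drops to a single bond, and C8-C7 drops to a single bond. The new ring of the product has five atoms, in the sequence C7, N1, N5, N6, C8, and the formal charges on N5 and N1 are gone from it. N6 now has three single bonds, to N5, C8 and the aryl carbon. C7, with four different substituents, is a stereocentre, drawn as a single configuration. One level serves throughout, B3LYP-D3(BJ)/def2-SVP, and the energies are electronic; a barrier is counted from the separated molecules; the geometries are those optimised in the gas phase, and a solvent model enters by single-point energies on them. For this step the calculation gives a barrier of 11.5 kcal/mol in a conductor-like polarizable continuum model of acetonitrile and of 9.9 kcal/mol in the SMD (solvation model based on density) continuum model of acetonitrile; that makes a shift of -1.6 kcal/mol. Looking at all 647 counted steps of this class, the same change of model shifts the barrier by -1.4 kcal/mol in the median, and by -1.7 kcal/mol to -1.0 kcal/mol in eight of ten; this step is one of the counted; it lies within that span. With a further step of the class in view, take 1.4 kcal/mol off the value in the conductor-like model of acetonitrile, and the result estimates that step's barrier in the SMD model of acetonitrile; that estimate has a margin of 0.4 kcal/mol, the span's greatest distance from the median; that margin is on the change of model alone. This step's barrier by the rule is 11.5 kcal/mol less 1.4 kcal/mol, which is 10.1 kcal/mol, beside 9.9 kcal/mol computed in the SMD model of acetonitrile, and that leaves 0.2 kcal/mol, inside the margin; with nothing taken off the gap would be 1.6 kcal/mol.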